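Take the reactant end of the path, with every bond still as drawn: `C[C:3](=O)[O:1]/[CH:4]=[CH:6]\[C:2](c1ccc(F)cc1)=[O:9]>>C[C:3](=O)[O:9]/[C:2](c1ccc(F)cc1)=[CH:6]\[CH:4]=[O:1]`. The step drawn here, read from left to right, is a 1,5-shift of an acyl group between the two oxygens of an enol ester of a 1,3-dicarbonyl compound.

As a synthetic chemist, I read the left side atom by atom. The reactant `C[C:3](=O)[O:1]/[CH:4]=[CH:6]\[C:2](=[O:9])c1ccc(F)cc1` and the product `C[C:3](=O)[O:9]/[C:2](=[CH:6]\[CH:4]=[O:1])c1ccc(F)cc1` are isomers, so nothing comes in and nothing leaves. On the left, the acetyl group hangs on O1: C3 carries a methyl group and its own carbonyl oxygen, and its third bond goes to O1. O1 sits on C4, a vinyl carbon with one hydrogen. C4 is double-bonded to C6, which also has one hydrogen, and C6 is joined to C2. C2 is a ketone carbon. It holds O9 as its carbonyl oxygen and carries a phenyl ring with a fluorine para to the point of attachment. As drawn, O1 and C2 stand on the same side of the double bond between C4 and C6. Three carbons, C4, C6 and C2, separate O1 from O9.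

Now the changes. The acetyl carbon C3 moves from one oxygen to the other. O9-C3 forms, joining the ketone oxygen to the acetyl carbon. O1-C3 breaks. The chain between the two oxygens then has to be redrawn. C4-O1 rises to a double bond, C6-C4 drops to a single bond, C2-C6 rises to a double bond, and O9-C2 drops to a single bond. That makes one bond formed, one broken and four changing their order.

On the right, the acetyl group sits on O9. C2 now bears O9 and the fluorophenyl ring and is double-bonded to C6, which keeps its hydrogen. C4 keeps its hydrogen too and has become an aldehyde carbon, with O1 as its carbonyl oxygen. As drawn, O9 and C4 stand on the same side of the double bond between C2 and C6.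

The two ends of the chain carry different groups: C4 bears a hydrogen, and C2 bears the fluorophenyl ring. The product is therefore a different compound from the reactant. The methyl group stays on C3 from start to finish, and the fluorophenyl ring stays on C2.

A bond's progress is the share made of its change in Wiberg bond order from end to end of the path; the energies, electronic, in the gas phase, at B3LYP-D3(BJ)/def2-SVP, count from the minimum at the reactant end of the path. This step's barrier is 12.1 kcal/mol and its reaction energy +0.2 kcal/mol. The saddle point has O9-C3 at 1.76 Å (bond order 0.46) and O1-C3 at 1.77 Å (bond order 0.45). The 73 steps of its class, computed alike, have a median of 50% for how far the two forming and breaking bonds have come at the saddle point, and eight of ten lie between 49% and 51%; here it is 50% on the mean: this step lies at that median. Up to a reaction energy of +0.3 kcal/mol, their median, these steps make up the half with the lower reaction energies, with saddle points at a median of 50%; the other half at 51%: in this class the two halves do not part clearly; this step is of the half with the lower reaction energies. Beside two other classes computed alike, from the most downhill on, each with its median reaction energy and the median of how far the bonds have come at its saddle points: a 1,3-dipolar cycloaddition of an azomethine imine to an alkyne, 57 steps: -58.7 kcal/mol, 24%; a transfer of two hydrogens from formic acid to a carbonyl group, drawn as one step, 66 steps: -17.7 kcal/mol, 42%; this step's class, 73 steps: +0.3 kcal/mol, 50%.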